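Look at what stands on the reacting atoms in `CO[B:1](OC)[C@H:2]1[CH:5]=[CH:4][C:8](F)=[CH:9]1>>CO[B:1](OC)[C@@H:5]1[CH:2]=[CH:9][C:8](F)=[CH:4]1`: B1 carries two methoxy groups and is bonded to C2, a ring carbon that also bears one hydrogen. Next to C2 stand C5 and C9, each with one hydrogen of its own, and the fluorine is on C8, the ring carbon bonded to both C9 and C4.

The step drawn here, read from left to right, is a [1,5]-sigmatropic shift of a boryl group around a cyclopentadiene ring.

The two sides of this step are mirror images of one molecule, which a drawing without stereo marks does not show: the step is degenerate.

What do you have in the reactant? It is a five-membered carbon ring with C2 as its one saturated carbon and two double bonds, C5 to C4 and C8 to C9. Where does the boron go? B1-C2 breaks and the new bond B1-C5 forms, and you can see from the drawing that C5 is a direct ring neighbour of C2. And what must the ring do in answer? C5-C4 and C8-C9 each drop to a single bond, while C2-C9 and C4-C8 each rise to a double bond. In the product, C5 now bears the boron with its methoxy groups and one hydrogen, and C2 is left with its one hydrogen.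

The geometries come from B3LYP-D3(BJ)/def2-SVP; the barriers, electronic energies in the gas phase, count from the reactant at its lowest located minimum.

This step's barrier is 13.2 kcal/mol at B3LYP-D3(BJ)/def2-SVP and 15.0 kcal/mol at B3LYP-D3(BJ)/def2-TZVP: it moves by +1.8 kcal/mol.

In its class the 92 steps computed alike have a median move of +0.8 kcal/mol; the middle eight tenths reach from +0.3 kcal/mol to +1.5 kcal/mol: this step lies over the upper end of that span.

To estimate the barrier at B3LYP-D3(BJ)/def2-TZVP of a next step computed alike, take its barrier at B3LYP-D3(BJ)/def2-SVP, add the median of the class and keep 0.7 kcal/mol as allowance; eight of ten or more of the counted steps lay inside.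

The bare distance between this step's two barriers is 1.8 kcal/mol; once the median is added the distance is 1.0 kcal/mol (the sum: 14.0 kcal/mol): outside the allowance.

This step is itself among the 92 steps counted.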